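`C/[N:8]=[N+:3](\C)[N-:5]C(=O)C(F)F.Br[C:2]#[CH:1]>>C[N:8]1[N:3](C)[N:5](C(=O)C(F)F)[C:2](Br)=[CH:1]1`

`C/[N:8]=[N+:3](\C)[N-:5]C(=O)CC#N.Br[C:2]#[CH:1]>>C[N:8]1[N:3](C)[N:5](C(=O)CC#N)[C:2](Br)=[CH:1]1`

One class holds both reactions shown: taken from left to right as drawn, either one is a 1,3-dipolar cycloaddition of an azimine to an alkyne.

One group is changed between these two reactions: the difluoromethyl member carries a difluoromethyl group where the cyanomethyl member carries a cyanomethyl group. The left-hand side of each reaction holds two molecules. One is the azimine, an open chain of three nitrogens, N8, N3 and N5, with a methyl group on N8, a methyl group on N3 and an acyl group on N5; N3 bears the formal plus charge and N5 the formal minus charge. The other is bromoethyne, the same molecule in both members, with bromine on C2 and hydrogen on C1. The right-hand side holds one molecule, a five-membered ring of N8, N3, N5, C2 and C1, with no formal charges. It has two new bonds, N8-C1 and N5-C2, and no bond between any two atoms is gone. N8-N3 drops to a single bond, and C1-C2 is a double bond where the left-hand side has a triple bond. On both sides, the changed group is bonded to the carbonyl carbon, and that carbon is bonded to N5: the group stands further off, one carbon away from N5.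

At neither level is a structure relaxed again: reactants and products stand as optimised at B3LYP-D3(BJ)/def2-SVP; for both members the reaction energy is taken between the separate, relaxed molecules of the two sides, right-hand side less left-hand side; lower means more negative or less positive, and a lower member is named only where the two differ by more than 1.0 kcal/mol; gas phase and electronic energy are common to the four reaction energies.

Taken at M06-2X/def2-TZVP, the reaction energy is -60.0 kcal/mol in the difluoromethyl member's case and -59.1 kcal/mol in the cyanomethyl member's; neither is named as the lower, since 0.9 kcal/mol is too close to call.

The difluoromethyl member's reaction energy at ωB97M-V/def2-TZVP amounts to -63.5 kcal/mol, the cyanomethyl member's to -62.1 kcal/mol: a difference of 1.4 kcal/mol, and the difluoromethyl member lies lower.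

The difference, the cyanomethyl member's reaction energy less the difluoromethyl member's, is what a formal exchange would cost or give: the cyanomethyl member's reaction forwards together with the difluoromethyl member's backwards.

The shifts from M06-2X/def2-TZVP to ωB97M-V/def2-TZVP are -3.5 kcal/mol (the difluoromethyl member) and -3.0 kcal/mol (the cyanomethyl member): the difference goes from +0.9 kcal/mol to +1.4 kcal/mol, a change of 0.5 kcal/mol.

Within the class (590 counted pairs from 390 reactions), one reaction energy shifts by 2.8 kcal/mol and a pair's difference by 0.3 kcal/mol (median sizes); in eight pairs out of ten the difference changes by 0.7 kcal/mol at most; of 488 pairs with a lower member at M06-2X/def2-TZVP, that member is still the lower at ωB97M-V/def2-TZVP in 459, the other one in none, and the call is too close in 29; the pairs counted for the class include this pair.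

Looking ahead to the next pair of this class, take the difference as it stands at M06-2X/def2-TZVP and use that value at ωB97M-V/def2-TZVP: eight pairs out of ten stay within 0.7 kcal/mol; of the 488 ranked pairs the ranking survives in 459; a difference changes by 0.3 kcal/mol in the median, a reaction energy on its own shifts by 2.8 kcal/mol: at least twice as much; what is measured is the change of level, not the error of either level.

In this pair the difference changes by 0.5 kcal/mol, within the rule's 0.7 kcal/mol; the call is too close at M06-2X/def2-TZVP; at ωB97M-V/def2-TZVP the lower reaction energy belongs to the difluoromethyl member.

How often such an estimate holds was counted on some computed cases of the class; for further cases it may hold less often.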